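`C[N:1]1[CH:4](N)[NH:3][C:9](C)(C)[CH2:6]1`

Student: How does this ring with two nitrogens come apart, and how high is the climb?

Tutor: Let us start from what the drawing gives us, group by group, and keep it beside you so that each label has its place. The ring holds five atoms, in the order N1, C4, N3, C9, C6. N1 carries a methyl group. C4 stands between the two ring nitrogens and carries an amino group and one hydrogen. N3 carries a hydrogen. C9 carries two methyl groups and no hydrogen. C6 links C9 back to N1 and carries two hydrogens, one of them named H6. Here is the whole step as drawn, with the heavy-atom labels: `C[N:1]1[CH:4](N)[NH:3][C:9](C)(C)[CH2:6]1>>C/[N:1]=[CH:6]/[CH:9](C)C.[H]/[N:3]=[CH:4]/N`

Now read it bond by bond. The right side shows two fragments. One has the methyl group on N1, then N1 doubly bonded to C6, then C6 joined to C9, and C9 now carries the former H6. The other has N3 doubly bonded to C4, and the amino group stays on C4. So C4-N1 breaks, C9-N3 breaks and C6-H6 breaks, while C9-H6 forms: three bonds are lost and one new bond appears. C6-N1 rises to a double bond, and so does C4-N3.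

What might one make of that from the structures alone? The forecaster reasoned that a lot of bonding would be lost before the new double bonds were built, so the step should be very costly. The forecaster reasoned that positive character at C4 would be spread over the two nitrogens on that carbon, so C4-N1 should be the easiest bond to loosen and should go before C6-H6. It expected N1 then to form its double bond to C6 and to push H6 toward C9 as a hydride. The forecaster thought that C9 could accept H6 only if N3 departed, so C6-H6 cleavage, C9-H6 formation and C9-N3 cleavage should make up a second, later set of events. The forecaster pictured two stages under one saddle: ring opening should come first, and hydride migration with loss of N3 should come second. The forecaster concluded that so much reorganisation had to happen on the way that the transition state should sit late, close to the fragmented products.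

Now to the calculation, and two conventions come along with it. Unless something else is named, an energy here is an electronic energy at B3LYP-D3(BJ)/def2-SVP in the gas phase, and a barrier is counted from the minimum at the reactant end of the path. By bond order is meant the Wiberg bond order in the IAO basis, by charge the IAO charge.

Picture the stretch of the path in which these bonds change, and stop at its middle. Four bonds are worth reading there: the two ring bonds that break and the two bonds to H6. 50% into the stretch of the path in which the bonds change, the electronic energy at B3LYP-D3(BJ)/def2-SVP in the gas phase stands at 64.4 kcal/mol above the minimum at the reactant end of the path; C9-H6 is 2.05 Å long (bond order 0.03), C6-H6 is 1.12 Å long (0.87), C4-N1 is 2.33 Å long (0.39), C9-N3 is 1.95 Å long (0.63).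

The next thing to find is the top of the climb. Where does the transition state lie? The transition state comes at 75% of the stretch of the path in which the bonds change. The climb to that point comes out as a barrier in electronic energy above the minimum at the reactant end of the path at B3LYP-D3(BJ)/def2-SVP in the gas phase that comes to 76.9 kcal/mol. Beside it stands a barrier in electronic energy above the minimum at the reactant end of the path at ωB97M-V/def2-TZVP//B3LYP-D3(BJ)/def2-SVP in the gas phase that comes to 85.1 kcal/mol. As for the height, the blind forecast of 60.0 kcal/mol for the barrier in electronic energy above the minimum at the reactant end of the path at B3LYP-D3(BJ)/def2-SVP in the gas phase was 16.9 kcal/mol too low. The blind forecast that the transition state would be late does not hold: judged by how far the bond changes have come, the transition state is central. At the top, set the ring bonds beside the bonds to H6. At the transition state, C4-N1 is further along than C6-H6, and at the transition state, C9-H6 is less advanced than C9-N3.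

Do the bonds change together or one after the other? Take C4-N1 and C6-H6 as one pair. C4-N1 reaches half of its change at 40% of the stretch of the path in which the bonds change, and C6-H6 reaches half of its change at 80% of that stretch. The blind forecast that C4-N1 would change before C6-H6 along the path holds: along the path C4-N1 changes before C6-H6. Now bring in the second ring bond. Along the path C9-N3 changes before C6-H6. The pair around H6 is the one to ask about next. Along the path C6-H6 and C9-H6 change together. For the shape of the path as a whole, the blind forecast that the path would run in two stages does not hold: along the path the bonds change in one stage.

One more stop on the path remains, and the same four bonds are the ones to read there. 98% into the stretch of the path in which the bonds change, the electronic energy at B3LYP-D3(BJ)/def2-SVP in the gas phase stands at 43.9 kcal/mol above the minimum at the reactant end of the path; C9-H6 is 1.14 Å long (bond order 0.81), C6-H6 is 1.71 Å long (0.06), C4-N1 is 2.59 Å long (0.02), C9-N3 is 2.49 Å long (0.03). At 98% of that stretch the path is not yet at its end: the energy there lies 36.6 kcal/mol above the minimum at the product end of the path. The calculation finds a reaction energy of 7.3 kcal/mol in electronic energy between the minima at the two ends of the path at B3LYP-D3(BJ)/def2-SVP in the gas phase.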